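`CC(=O)/[CH:9]=[N+:3](\C)[CH2-:2].C[C:4](C)=[CH2:6]`

Which bonds have to change in this reaction, and how high is its barrier?

The bonds to be made are C9-C4 and C2-C6, in `CC(=O)/[CH:9]=[N+:3](\C)[CH2-:2].C[C:4](C)=[CH2:6]>>CC(=O)[C@H:9]1[N:3](C)[CH2:2][CH2:6][C:4]1(C)C`. As drawn, from left to right, this step is a 1,3-dipolar cycloaddition of an azomethine ylide to an alkene. The ylide, `CC(=O)/[CH:9]=[N+:3](\C)[CH2-:2]`, is a chain of three atoms: C2 is a methylene end with the formal negative charge, N3 carries the formal positive charge and a methyl group, and C9 is double-bonded to N3 and bears one hydrogen and an acetyl group. The alkene, `C[C:4](C)=[CH2:6]`, has two methyl groups on C4, and C6 is its methylene end. No bond is drawn as breaking outright: C4-C6 drops to a single bond, and the double bond between C9 and N3 is a single one in the product. That product, `CC(=O)[C@H:9]1[N:3](C)[CH2:2][CH2:6][C:4]1(C)C`, has a new five-membered ring closed through N3, C2, C6, C4 and C9, and its formal charges are gone. C9 is now a stereocentre, and C4 has four carbon neighbours.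

The geometries come from B3LYP-D3(BJ)/def2-SVP; the barriers, electronic energies in the gas phase, count from the separated molecules. The barrier of this step: 12.8 kcal/mol at B3LYP/def2-SVP; 2.2 kcal/mol at B3LYP-D3(BJ)/def2-SVP; the move, -10.6 kcal/mol. The median move among 170 steps of its class computed alike is -9.2 kcal/mol; eight of ten of those steps lie between -10.6 kcal/mol and -7.5 kcal/mol: this step lies at the lower edge of that span. The barrier at B3LYP-D3(BJ)/def2-SVP of a next step computed alike is estimated by its barrier at B3LYP/def2-SVP with the class's median added, give or take 1.7 kcal/mol: the sum lay that near in eight of ten or more of the steps counted. This step's own barriers, 12.8 kcal/mol at B3LYP/def2-SVP and 2.2 kcal/mol at B3LYP-D3(BJ)/def2-SVP, differ by 10.6 kcal/mol; the sum comes to 3.6 kcal/mol with the median, 1.4 kcal/mol away: within the allowance. The 170 steps counted do not include this step.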